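Student: In `C[C:4](=O)[NH2:5].[O:3]=[NH:7]>>C[C:4](=O)[O:3][NH:7][NH2:5]`, which has come furthest at the transition state: the new bond between the amide nitrogen and the nitrogen of the small partner, the new bond from the carbonyl carbon to that partner's oxygen, or the amide carbon-nitrogen bond that breaks?

Tutor: The drawing shows an acetyl group bearing an amino group, and a second molecule made of a nitrogen double-bonded to an oxygen. N7-N5 forms, C4-O3 forms, and C4-N5 breaks. To name the molecules, partner A is `C[C:4]([NH2:5])=O`, which bears C4 and N5, and partner B is `[NH:7]=[O:3]`, which bears O3 and N7. In the calculation, at the reactant end of the path the two partners lie side by side in one complex.

In the order reactant end of the path, transition state, product end, the bonds that change have these Wiberg orders (IAO basis, at B3LYP-D3(BJ)/def2-SVP): N7-N5 0.00, 0.75, 1.12; C4-O3 0.01, 0.29, 1.11; C4-N5 1.24, 0.73, 0.01; N7-O3 1.98, 1.23, 0.87.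

On your question about the nitrogen-nitrogen bond, of the bonds that form or break, N7-N5, which forms, has come furthest at the transition state, 67% of its change in bond order, and C4-O3, which forms, least, 25%. The transition state has a single imaginary frequency of 587i cm-1; of the stretching of the three forming and breaking bonds in that mode N7-N5 makes up the largest share, 64%.

The IAO charges on the labelled atoms, at B3LYP-D3(BJ)/def2-SVP, in e, again at the reactant end of the path, the transition state and the product end: N5 -0.47, -0.30, -0.43; C4 0.45, 0.47, 0.52; O3 -0.23, -0.51, -0.28; N7 -0.04, -0.07, -0.13.

O3 is the oxygen of the nitrogen-oxygen double bond, and in the product it sits between the acetyl carbon and N7. N5 is the amino nitrogen, attached to the carbonyl carbon on the left of the drawing and to N7 on the right. For these two atoms, O3 is more negative at the transition state than at either end of the path: by 0.28 e than at the reactant end, by 0.23 e than at the product end; N5 is more positive at the transition state than at either end of the path: by 0.17 e than at the reactant end, by 0.13 e than at the product end. Counting the acetyl group and the amino group as one molecule, partner A as a whole bears a net charge of +0.36 e at the transition state: it has given up that much negative charge to the other partner.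

Added up over the changing bonds that end at one atom, the Wiberg orders at the reactant end of the path, at the transition state and at the product end come to: O3 (C4-O3 and N7-O3): 1.99, 1.52, 1.98, lowest at the transition state; N5 (N7-N5 and C4-N5): 1.24, 1.48, 1.13, highest at the transition state. Of every 100 labelled atoms, in the steps computed for this set as this one was, that have two or more changing bonds and are more negative at the transition state than at either end of the path, the sum of these bonds' orders is lowest at the transition state, by 0.10 or more against both ends, in 95, neither lowest nor highest by that much in 5, and highest in 0; O3 is one of the 95 with the lowest sum at the transition state.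

The four reacting atoms, C4, N5, N7 and O3, form a ring at the transition state, and reaching it costs a barrier of 43.5 kcal/mol in electronic energy above the separated molecules at ωB97M-V/def2-TZVP//B3LYP-D3(BJ)/def2-SVP in the gas phase.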